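Which groups sit at the reacting atoms as drawn? The step is written `CO[C:3](=[O:5])[N-:4][N+:6]#[C:8]c1ccc(Cl)cc1>>CO[c:3]1[o:5][c:8](-c2ccc(Cl)cc2)[n:6][n:4]1`. C3 carries a methoxy group and a double bond to O5, and C8 carries a para-chlorophenyl ring.

As drawn, from left to right, this step is a ring closure of an N-acyl nitrile imine to a 1,3,4-oxadiazole.

The ring closes through the carbonyl oxygen of the alkoxycarbonyl group on nitrogen, not through that group's alkoxy oxygen.

How are the two reacting atoms linked in the open molecule? In `CO[C:3](=[O:5])[N-:4][N+:6]#[C:8]c1ccc(Cl)cc1`, O5 is tied to C8 through C3, N4 and N6, and N6 is triply bonded to C8. N4 bears a formal negative charge and N6 a formal positive one.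

Which bond is new? C8-O5 forms, and it closes a ring of five atoms: C3, O5, C8, N6 and N4.

What happens to the bonds next to it? C3-O5 drops to a single bond and N4-C3 rises to a double bond. C8-N6, triple in the open molecule, is a double bond in the product written with localised bonds.

What remains of the formal charges? The product, `CO[c:3]1[n:4][n:6][c:8](-c2ccc(Cl)cc2)[o:5]1`, shows none on N4 or N6.

Each barrier stands above the reactant at its lowest located minimum; barriers are told in electronic energy, at B3LYP-D3(BJ)/def2-SVP; a solvent model enters by single points alone, on the geometries optimised in the gas phase.

This step has a barrier of 11.2 kcal/mol in the gas phase and one of 12.3 kcal/mol in a conductor-like polarizable continuum model of toluene: a change of +1.1 kcal/mol.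

Looking at all 134 counted steps of this class, eight of ten shifts lie from +0.3 kcal/mol to +1.0 kcal/mol, around a median of +0.8 kcal/mol; this step, itself counted, lies above that span.

As for a further step of this class, its barrier in the gas phase plus 0.8 kcal/mol stands for the one in the conductor-like model of toluene, plus or minus 0.5 kcal/mol, the farthest that the span runs from its median; the margin tells how well the one medium's barrier can stand in for the other's, nothing on the continuum model's accuracy; with 0.5 kcal/mol of margin on 0.8 kcal/mol, eight cases of ten share the sign of the shift, while its size runs from +0.3 kcal/mol to +1.0 kcal/mol.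

Carried out on this step, the rule gives 11.2 kcal/mol plus 0.8 kcal/mol, that is 12.0 kcal/mol, while the conductor-like model of toluene gives 12.3 kcal/mol; the two lie 0.3 kcal/mol apart, inside the margin; with nothing added the gap would be 1.1 kcal/mol; the margin goes by the span's longer side, so a step past the end that lies nearer the median may still be inside it.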